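How high is the barrier for this step, and what does its transition state look like?

Begin with what the forecaster could see and what it could not. It had the structures, the bonds that change, the level, the medium and what was asked. It saw no number of the calculation. You have the same view now: the step as drawn is `COC[N:5]([C:2](C)=[O:4])[Si:3](C)(C)C>>COC/[N:5]=[C:2](\C)[O:4][Si:3](C)(C)C`.

As drawn, from left to right, this step is a 1,3-shift of a silyl group from nitrogen to oxygen.

Look at the left side first. N5 carries three groups: the trimethylsilyl group through Si3, the methoxymethyl group, and C2. C2 bears a methyl group and a double bond to O4. On the right side Si3 is bonded to O4, and N5 keeps its methoxymethyl group and has a double bond to C2. Four bonds are involved. Si3-O4 forms and Si3-N5 breaks. N5-C2 rises to a double bond and C2-O4 drops to a single bond. All four changes lie among the atoms Si3, N5, C2 and O4, and the methyl groups stay as they are.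

The forecaster assumed that silicon would tolerate five neighbours well at the transition state. The forecaster pictured Si3 bonded substantially to both N5 and O4 in a ring of Si3, N5, C2 and O4. The forecaster reasoned that closing this ring should cost energy. It also argued that partly breaking a rather strong silicon-nitrogen bond should cost energy. The forecaster judged the barrier from these two costs. For the lengths, the forecaster expected silicon to stand roughly midway between N5 and O4. It expected Si3-N5 to be stretched from its normal value. It expected Si3-O4 to be slightly shorter than Si3-N5 because oxygen would bond to silicon at shorter distances. The forecaster concluded that this balance would make a central transition state.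

Now turn to the calculation, and take your first question first. The level is ωB97M-V/def2-TZVP//B3LYP-D3(BJ)/def2-SVP in the gas phase and the energies are given in free energy (harmonic, 1 atm), unless something else is named; a barrier is counted from the reactant at its lowest located minimum. For the step as drawn, the calculation finds a barrier of 16.3 kcal/mol in free energy (harmonic, 1 atm) above the reactant at its lowest located minimum at ωB97M-V/def2-TZVP//B3LYP-D3(BJ)/def2-SVP in the gas phase. The blind forecast of 24.0 kcal/mol for the barrier in free energy (harmonic, 1 atm) above the reactant at its lowest located minimum at ωB97M-V/def2-TZVP//B3LYP-D3(BJ)/def2-SVP in the gas phase lies 7.7 kcal/mol over the calculated value. Comparing the two ends of the step gives a reaction energy of 2.2 kcal/mol in free energy (harmonic, 1 atm) between the separate, relaxed molecules of the two sides at ωB97M-V/def2-TZVP//B3LYP-D3(BJ)/def2-SVP in the gas phase.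

Next comes the saddle point itself. The optimised structure at the top of the path has a single imaginary frequency of 164i cm-1. What moves in that mode? Of the stretching of the two forming and breaking bonds in the imaginary mode, Si3-O4 makes up 54%, and of the stretching of the two forming and breaking bonds in the imaginary mode, Si3-N5 makes up 46%.

Now your second question, the look of the transition state. On the nitrogen side, the path begins with Si3-N5 at 1.82 Å at the reactant end of the path and arrives at Si3-N5 at 2.07 Å at the transition state. The forecast of 2.05 Å for Si3-N5 is 0.02 Å shorter than the calculated value and counts as a hit. Turning to the oxygen side, the path holds Si3-O4 at 1.73 Å at the product end of the path, and its saddle point holds Si3-O4 at 1.98 Å at the transition state. The forecast of 2.00 Å for Si3-O4 is 0.02 Å longer than the calculated value and counts as a hit.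

Next come charges and bond orders. Charges are IAO charges and bond orders are Wiberg bond orders in the IAO basis, at B3LYP-D3(BJ)/def2-SVP. Silicon has a charge of 1.19 e on Si3 at the reactant end of the path and a charge of 1.21 e on Si3 at the transition state. For N5 the pair is a charge of -0.46 e on N5 at the reactant end of the path and a charge of -0.40 e on N5 at the transition state. O4 shows a charge of -0.49 e on O4 at the reactant end of the path and a charge of -0.52 e on O4 at the transition state.

The two bonds to silicon show an Si3-O4 bond order of 0.42 and an Si3-N5 bond order of 0.44. The two bonds around C2 show an N5-C2 bond order of 1.49 and a C2-O4 bond order of 1.34.

How far have the bonds come? Si3-O4 stands at 58% of its change in bond order, and Si3-N5 stands at 44% of its change in bond order. On average the two forming and breaking bonds stand at 51% of their change in bond order. As for where the saddle point stands on the path, the blind forecast that the transition state would be central holds: this is a central transition state.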